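Which bonds change in the step `N#CC[N:2]=[N+:6]=[N-:9].C1CC1[C:3]#[CH:5]>>N#CC[n:2]1[n:6][n:9][cH:5][c:3]1C1CC1`, and what stands at its reacting atoms? The step drawn here, read from left to right, is a 1,3-dipolar cycloaddition of an azide to an alkyne. Two new bonds have to be made, N2-C3 and N9-C5, and the drawing marks no bond as broken outright. Each of them joins an end of the azide to an end of the alkyne. The azide is a chain of three nitrogen atoms, N2, N6 and N9, with a formal positive charge on N6 and a formal negative charge on N9. N2 carries a methylene group, and the methylene carbon bears a cyano group. The alkyne has the triple bond C3-C5; C3 carries a cyclopropyl group, a three-membered carbon ring, and C5 carries a hydrogen atom. On the right stands one molecule, a triazole: a five-membered ring of N2, N6, N9, C5 and C3, with no formal charges. N6-N9, drawn double in the azide, is a ring bond there, and so is C3-C5, drawn triple in the alkyne. The new bond N2-C3 places the cyano-bearing methylene group and the cyclopropyl group on neighbouring ring atoms. The comparison is of electronic energies in the gas phase; both levels are run on one set of geometries, from B3LYP-D3(BJ)/def2-SVP; by reaction energy is meant the difference between the separate, relaxed molecules of the two sides. At B3LYP/def2-SVP this step's reaction energy is -68.5 kcal/mol; at B3LYP-D3(BJ)/def2-SVP it is -75.2 kcal/mol; the shift is -6.7 kcal/mol. For this class (427 counted steps), the median shift is -6.7 kcal/mol, with eight of ten between -8.2 kcal/mol and -5.3 kcal/mol; this step, one of those counted, lies inside that span. For a further step in this class, the reaction energy at B3LYP-D3(BJ)/def2-SVP is estimated as the one at B3LYP/def2-SVP less 6.7 kcal/mol, usually to within 1.5 kcal/mol, that span's farthest reach from its median; that margin is on the change of level alone. Worked on this step, -68.5 kcal/mol less 6.7 kcal/mol makes -75.2 kcal/mol: the value at B3LYP-D3(BJ)/def2-SVP, to the tenth.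

How often such an estimate holds was counted on some computed cases of the class; for further cases it may hold less often.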